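`C[C:10]1=[CH:4][CH2:2][S:8](=O)(=O)[CH2:1][CH:6]=[C:3]1c1cccc(F)c1>>C/[C:10]([CH:4]=[CH2:2])=[C:3](\c1cccc(F)c1)[CH:6]=[CH2:1].O=[S:8]=O`

`C[C:10]1=[CH:4][CH2:2][S:8](=O)(=O)[CH2:1][CH:6]=[C:3]1C(F)F>>C/[C:10]([CH:4]=[CH2:2])=[C:3](\C(F)F)[CH:6]=[CH2:1].O=[S:8]=O`

The two reactions shown share their class: either one, taken from left to right as drawn, is a cheletropic loss of sulfur dioxide from a 2,7-dihydrothiepine 1,1-dioxide to a hexa-1,3,5-triene whose middle double bond is cis along the chain.

One group separates the two structures: the 3-fluorophenyl member carries a 3-fluorophenyl group where the difluoromethyl member carries a difluoromethyl group. The left-hand side of each reaction holds one molecule, a seven-membered ring of six carbon atoms and one sulfur atom, with two oxygen atoms on the sulfur. The right-hand side holds two molecules, an open-chain triene and sulfur dioxide. The bond changes are the same in both members. C2-S8 and C1-S8 break, and S8 with its two oxygen atoms makes up the sulfur dioxide. C2-C4, C10-C3 and C6-C1 each rise to a double bond. C4-C10 and C3-C6 each drop to a single bond. The chain of the right-hand side therefore runs from C2 through C4, C10, C3 and C6 to C1. The changed group is bonded to C3 on both sides. C3 is one end of C10-C3 and of C3-C6, so the group stands on an atom whose bonds change. C1 and C2, the carbon atoms that lose sulfur, lie further off: C6 stands between C3 and C1, and C10 and C4 stand between C3 and C2. On the right-hand side the group stands on the middle double bond, C10-C3.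

The structures of reactants and products were optimised once, in the gas phase, and both media use them; for both members the reaction energy is taken between the separate, relaxed molecules of the two sides, right-hand side less left-hand side; the four reaction energies are electronic energies, computed at B3LYP-D3(BJ)/def2-SVP; which member has the lower, that is the more negative, reaction energy is said only for differences above 1.0 kcal/mol.

The 3-fluorophenyl member's reaction energy in the gas phase amounts to 16.5 kcal/mol, the difluoromethyl member's to 18.0 kcal/mol, so that the 3-fluorophenyl member lies 1.5 kcal/mol lower.

The 3-fluorophenyl member has a reaction energy of 19.8 kcal/mol in a conductor-like polarizable continuum model of acetonitrile, the difluoromethyl member one of 20.9 kcal/mol: the 3-fluorophenyl member is lower in reaction energy by 1.1 kcal/mol.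

The difference, the difluoromethyl member's reaction energy less the 3-fluorophenyl member's, is what a formal exchange would cost or give: the difluoromethyl member's reaction forwards together with the 3-fluorophenyl member's backwards.

Putting the conductor-like model of acetonitrile in place of the gas phase shifts the 3-fluorophenyl member's reaction energy by +3.3 kcal/mol and the difluoromethyl member's by +2.9 kcal/mol; with its sign, the difference is +1.5 kcal/mol before and +1.1 kcal/mol after the change, 0.4 kcal/mol apart.

For 128 pairs from 92 reactions of the class, signs aside, the median is 3.0 kcal/mol for a reaction energy's shift and 0.4 kcal/mol for a difference's change, and 0.7 kcal/mol bounds the change in eight pairs out of ten; for the 82 pairs that can be ranked in the gas phase, the ranking in the conductor-like model of acetonitrile is the same in 70, reversed in none and too close to call in 12; this pair is part of that count.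

Looking ahead to the next pair of this class, take the difference as it stands in the gas phase and use that value in the conductor-like model of acetonitrile: eight pairs out of ten stay within 0.7 kcal/mol; the ranking is kept in 70 of 82 ranked pairs; single reaction energies are shifted at least twice as much, 3.0 kcal/mol against 0.4 kcal/mol in the median; what is measured is the change of medium, not the error of the continuum model.

This pair: a change of 0.4 kcal/mol in the difference, within the 0.7 kcal/mol that covers eight pairs in ten; in the gas phase as in the conductor-like model of acetonitrile, the lower reaction energy belongs to the 3-fluorophenyl member.

How often such an estimate holds was counted on some computed cases of the class; for further cases it may hold less often.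

The gas-phase reaction energies are better taken from ωB97M-V/def2-TZVP, which on the same geometries gives +24.0 kcal/mol for the 3-fluorophenyl member and +26.3 kcal/mol for the difluoromethyl member.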